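`CC(=O)[N-:2]/[N+:6](C)=[N:1]/C.CC(=O)O[CH:9]=[CH2:8]>>CC(=O)O[C@H:9]1[N:1](C)[N:6](C)[N:2](C(C)=O)[CH2:8]1`

`CC(=O)[N-:2]/[N+:6](C)=[N:1]/C.C1CC1[CH:9]=[CH2:8]>>CC(=O)[N:2]1[N:6](C)[N:1](C)[C@@H:9](C2CC2)[CH2:8]1`

The pair shown is made of two reactions of a single class: from left to right as drawn, a 1,3-dipolar cycloaddition of an azimine to an alkene each time.

One change between the two structures: the group on C9, acetoxy in the acetoxy member and cyclopropyl in the cyclopropyl member. Each left-hand side holds two separate molecules. One is the azimine, an open chain of three nitrogens: N2 carries an acetyl group and the formal minus charge, N6 carries a methyl group and the formal plus charge, and N1 carries a methyl group, with a double bond drawn between N1 and N6. The other is the alkene, with a double bond between C9 and C8; C8 is the methylene end and C9 bears the varied group. Each right-hand side is one neutral molecule built on a saturated five-membered ring. Its ring atoms, in order: C9, N1, N6, N2, C8. The new bonds are N1-C9 and N2-C8. N1-N6 drops to a single bond, and C9-C8 drops to a single bond. No bond is lost outright, and the formal charges on N2 and N6 are gone. The acetoxy member's group is attached to C9 through its oxygen, the cyclopropyl member's through a carbon of its three-membered ring. The varied group therefore stands directly on an atom whose bonds change: on the alkene carbon C9 on the left, and on the ring carbon C9, bonded to N1 and C8, on the right.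

For both members the reaction energy is taken between the separate, relaxed molecules of the two sides, right-hand side less left-hand side; the structures of reactants and products were optimised once, in the gas phase, and both media use them; lower means more negative or less positive, and a lower member is named only where the two differ by more than 1.0 kcal/mol; the level B3LYP-D3(BJ)/def2-SVP and electronic energy are common to the four reaction energies.

The acetoxy member has a reaction energy of -53.5 kcal/mol in the gas phase, the cyclopropyl member one of -46.8 kcal/mol; the acetoxy member's reaction energy is the lower of the two, by 6.7 kcal/mol.

In a conductor-like polarizable continuum model of acetonitrile the acetoxy member shows a reaction energy of -47.6 kcal/mol, the cyclopropyl member one of -41.2 kcal/mol; the difference comes to 6.4 kcal/mol, and the lower value belongs to the acetoxy member.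

The difference, the cyclopropyl member's reaction energy less the acetoxy member's, is itself a reaction energy: that of a formal exchange, the cyclopropyl member's reaction run forwards and the acetoxy member's run backwards.

From the gas phase to the conductor-like model of acetonitrile, +5.9 kcal/mol is the shift of the acetoxy member's reaction energy and +5.6 kcal/mol that of the cyclopropyl member's; with its sign, the difference is +6.7 kcal/mol before and +6.4 kcal/mol after the change, 0.3 kcal/mol apart.

For this class the count runs over 289 pairs, which draw on 214 reactions: one reaction energy shifts by 6.1 kcal/mol and a pair's difference by 1.0 kcal/mol (median sizes); in eight pairs out of ten the difference changes by 1.7 kcal/mol at most; a lower member is named in the gas phase in 224 pairs; in the conductor-like model of acetonitrile that member stays lower in 193, gives way in 1, and the call is too close in 30; that count includes this pair.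

For a pair of the class that was not counted, the difference in the conductor-like model of acetonitrile can be put equal to the one in the gas phase, a rule that is off by 1.7 kcal/mol or less eight times out of ten; the ranking is kept in 193 of 224 ranked pairs; single reaction energies are shifted at least twice as much, 6.1 kcal/mol against 1.0 kcal/mol in the median; agreement between the two settings is counted; the accuracy of the continuum model is a separate matter.

In this pair the difference changes by 0.3 kcal/mol, within the rule's 1.7 kcal/mol; the acetoxy member stays the lower member, in the gas phase and in the conductor-like model of acetonitrile.

How often such an estimate holds was counted on some computed cases of the class; for further cases it may hold less often.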